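Start with the groups at the reacting atoms in `C/[C:3](O)=[C:1](\N)[C:8](=[O:4])[NH:9]C>>C[C:3](O)([C:1](N)=[C:8]=[O:4])[NH:9]C`. In the reactant C3 carries a methyl group and a hydroxyl group and is double-bonded to C1. C1 carries an amino group and is joined to C8. C8 is the carbonyl carbon of an amide: O4 is its oxygen, and N9 is its nitrogen, with one hydrogen and a methyl group on it. The reactant is an enol whose carbon C1 bears that amide. The drawing fixes the geometry of the double bond: the hydroxyl group stands on the same side as C8, and the methyl group on C3 stands on the same side as the amino group. Its class: steps of two public data sets, computed anew, in which bonds between the same elements form, break and change their order in the same pattern.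

One molecule goes in and one comes out, with the same atoms. Every hydrogen stays on the atom that bears it in the reactant. The change lies in the skeleton around N9. N9-C3 forms. N9-C8 breaks. The methylamino group thus trades C8 for C3, both of them neighbours of C1. C1-C3 drops to a single bond, and C8-C1 rises to a double bond. C8-O4 is drawn as a double bond on both sides of the arrow. At the saddle point, four of the five labelled atoms form a ring, and C8-O4, a bond that changes only in its computed order, lies outside it. New in the product is a ketene unit running through C1, C8 and O4, with the amino group on C1, and a saturated C3 bearing four different groups: methyl, hydroxyl, methylamino and the ketene carbon C1.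

The geometries come from B3LYP-D3(BJ)/def2-SVP; the barriers, electronic energies in the gas phase, count from the minimum at the reactant end of the path. At B3LYP/def2-SVP this step's barrier is 50.4 kcal/mol, at B3LYP-D3(BJ)/def2-SVP 50.1 kcal/mol: a move by -0.3 kcal/mol. The 181 steps of its class computed alike show -0.4 kcal/mol in the median for that change, eight of ten between -1.1 kcal/mol and +0.1 kcal/mol: this step lies inside that span. A small median move, -0.4 kcal/mol: what counts on a next step of this class computed alike is the allowance, 0.7 kcal/mol around the barrier at B3LYP/def2-SVP with the median added: it held in eight of ten or more of these steps. For this step the sum is 50.0 kcal/mol and the barrier at B3LYP-D3(BJ)/def2-SVP 50.1 kcal/mol: 0.1 kcal/mol apart, within the allowance; without the median added the miss is 0.3 kcal/mol; this step is one of the 181 steps counted.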